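`CC(C)C[C:1]1([C:8](=O)[N:3]=[N+:6]=[N-:4])CC1`

The question: how high is the barrier of the step below, and how far does its number differ from level to level on one set of optimised structures?

C1 is a member of a three-membered ring and carries an isobutyl group as well as the carbonyl carbon C8. C8 bears the carbonyl oxygen and N3, the inner end of the azide chain N3, N6, N4, in which N6 carries the positive formal charge and N4 the negative one. The reaction as drawn is `CC(C)C[C:1]1([C:8](=O)[N:3]=[N+:6]=[N-:4])CC1>>CC(C)C[C:1]1([N:3]=[C:8]=O)CC1.[N:6]#[N:4]`. As drawn, from left to right, this step is a Curtius rearrangement.

Reading the two sides against each other, C1-C8 breaks, N3-N6 breaks and C1-N3 forms, so the ring carbon ends up bonded to nitrogen. C8-N3 rises to a double bond, which gives the isocyanate group on C1. N6 and N4 leave as dinitrogen, and N6-N4 ends as its triple bond. The three-membered ring and the isobutyl group stand unchanged on both sides of the arrow.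

The drawing gives no height for the saddle point, and that is the open question. The saddle point and the minima on both sides were optimised at B3LYP-D3(BJ)/def2-SVP, and every other level here is a single point on those geometries. Energies are given in electronic energy at B3LYP-D3(BJ)/def2-SVP in the gas phase, unless something else is named, and a barrier is counted from the reactant at its lowest located minimum. For the step itself, the calculation finds a barrier in electronic energy above the reactant at its lowest located minimum at B3LYP-D3(BJ)/def2-SVP in the gas phase that comes to 38.5 kcal/mol. Between the two sides stands a reaction energy of -42.3 kcal/mol in electronic energy between the separate, relaxed molecules of the two sides at B3LYP-D3(BJ)/def2-SVP in the gas phase.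

Which numbers belong to B3LYP/def2-SVP, the same level stripped of its dispersion term? Computed on those geometries, the step has a barrier in electronic energy above the reactant at its lowest located minimum at B3LYP/def2-SVP//B3LYP-D3(BJ)/def2-SVP in the gas phase that comes to 38.3 kcal/mol. Alongside it comes a reaction energy of -45.6 kcal/mol in electronic energy between the separate, relaxed molecules of the two sides at B3LYP/def2-SVP//B3LYP-D3(BJ)/def2-SVP in the gas phase. What does the dispersion term itself contribute at the saddle point? At B3LYP-D3(BJ)/def2-SVP, in electronic energy, the D3(BJ) dispersion term moves the barrier, counted from the reactant at its lowest located minimum, by 0.1 kcal/mol, which counts as about the same.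

The next question concerns the basis set: what does B3LYP/6-31G(d) give on these structures? On the same geometries the calculation yields a barrier in electronic energy above the reactant at its lowest located minimum at B3LYP/6-31G(d)//B3LYP-D3(BJ)/def2-SVP in the gas phase that comes to 33.7 kcal/mol. The two sides are then separated by a reaction energy of -46.1 kcal/mol in electronic energy between the separate, relaxed molecules of the two sides at B3LYP/6-31G(d)//B3LYP-D3(BJ)/def2-SVP in the gas phase. How large is the shift?  Set against B3LYP-D3(BJ)/def2-SVP, B3LYP/6-31G(d)//B3LYP-D3(BJ)/def2-SVP lowers the barrier, counted from the reactant at its lowest located minimum, by 4.8 kcal/mol, both in electronic energy in the gas phase.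

What stands for the same step at ωB97X-D/6-311+G(d,p), the last level? On those geometries the calculation arrives at a barrier in electronic energy above the reactant at its lowest located minimum at ωB97X-D/6-311+G(d,p)//B3LYP-D3(BJ)/def2-SVP in the gas phase that comes to 34.7 kcal/mol. For the two sides it gives a reaction energy of -49.1 kcal/mol in electronic energy between the separate, relaxed molecules of the two sides at ωB97X-D/6-311+G(d,p)//B3LYP-D3(BJ)/def2-SVP in the gas phase. The shift at the saddle point completes the answer: set against B3LYP-D3(BJ)/def2-SVP, ωB97X-D/6-311+G(d,p)//B3LYP-D3(BJ)/def2-SVP lowers the barrier, counted from the reactant at its lowest located minimum, by 3.7 kcal/mol, both in electronic energy in the gas phase.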